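Here is the molecule: `Oc1nc2ccccc2[n:5]1[CH:3]1[CH2:1][CH2:7][N:2]([C@H]2CCCC[C@H]2O)[CH2:4][CH2:6]1`. Begin at the hydroxyl on the carbon that sits between the imidazole nitrogens, in the imidazole ring fused to a benzene ring. Step from that carbon to N5, then along the N5-C3 bond into the piperidine ring. From C3 the ring runs through C1, C7, N2, C4 and C6, and C6 joins C3 again. N2 faces C3 across the ring and carries a cyclohexane ring, with a hydroxyl on the carbon next to the attachment point. C1, C7, C4 and C6 are plain methylene carbons, and the fused rings and the cyclohexane sit outside the moving part. The motion is a piperidine ring passing out of its chair. N5 on C3 is equatorial in the starting chair. The origin of both geometries and energies is the neural network potential OrbMol v2.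

The forecaster began from the cost of distorting a cyclohexane-like chair, where the climb forces several ring bonds towards eclipsing, and took the twist-boat as the likely end form. Swapping a ring carbon for N2 removed some hydrogen eclipsing and softened the torsion about the carbon-nitrogen bonds, which was thought to trim the barrier slightly. Against that stood the cyclohexyl group on N2 and the flat bicyclic group on C3, both equatorial at the start at opposite ends of the ring. The forecaster reasoned that these groups could swing to roughly isoclinal positions at the ends of the twist-boat, escaping any severe axial clash yet adding slight crowding against the hydrogens on C1, C7, C4 and C6, enough to offset the softening from nitrogen. The hydroxyl on the neighbouring cyclohexane carbon was pictured donating a hydrogen bond to the lone pair of N2, a contact outside the ring that could largely survive as N2 adjusted its pyramid, and it was given little weight in the energy. The flat group seemed too distant to gain much in the twist-boat. The forecaster therefore committed to a barrier near that of the parent ring and an end form sitting about where the parent twist-boat sits.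

Now the calculated path. From the chair the ring moves to a boat-like form. Gas-phase electronic energy is meant, counted from the starting form. The path begins with a climb of 10.0 kcal/mol to the saddle point. A single initial conformer underlies the barrier. The forecast of 10.5 kcal/mol for the barrier lay 0.5 kcal/mol too high. The end lies 4.7 kcal/mol above the start. For the end minus the start the forecast came to 5.5 kcal/mol, 0.8 kcal/mol too high. The same saddle point sets a return barrier of 5.3 kcal/mol. The potential imitates ωB97M-V in def2-TZVPD. The ring's puckering amplitude goes from 0.53 Å in the chair to 0.55 Å at the saddle and to 0.75 Å in the boat-like form. The sum of the three bond angles at N2 goes from about 350° in the chair to 348° at the saddle point and to about 340° in the boat-like form. Other ways out of this chair, and the other chair, were not computed.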